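Let us put the step on the board: `COC(=O)C[N+:8](=[CH2:7])[O-:5].C/[CH:1]=[CH:9]/C>>COC(=O)C[N:8]1[CH2:7][C@H:1](C)[C@@H:9](C)[O:5]1`. The forecaster thought at once of C7. It reasoned that a carbon terminus with no substituent would be the more reactive end of the dipole. The forecaster judged that the ester group would stand one carbon away from the dipole and would lower its orbital energies only mildly. It expected the alkene to act as a plain dialkyl olefin, with its two methyl groups raising its filled orbital somewhat. The forecaster reasoned that neither molecule would carry a strong donor or acceptor, and it expected a fairly balanced interaction. The forecaster expected O5 to suffer some repulsion on approaching a carbon that bears a methyl group. The forecaster pictured long partial bonds at the transition state. It inferred that such bonds would mean a central position along the path. The forecaster argued that the climb from the pre-reactive complex would carry an entropic cost for freezing two molecules into a cyclic geometry. It expected the two methyl groups to add a further penalty. The forecaster concluded that these costs should fix the height of the climb.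

Now we turn to the drawing itself. The step drawn here, read from left to right, is a 1,3-dipolar cycloaddition of a nitrone to an alkene. Partner A is `[CH2:7]=[N+:8]([O-:5])CC(=O)OC`, which bears O5, C7 and N8, and partner B is `C/[CH:1]=[CH:9]/C`, which bears C1 and C9. Let us read partner A from left to right on the board. N8 carries the formal plus charge and O5 the formal minus charge. C7 is the methylene end, double-bonded to N8, and N8 also bears a methylene group that leads to the methyl ester. In partner B, C1 and C9 are joined by a double bond, each carries one methyl group, and the two methyl groups stand trans across that bond. Two bonds form, C7-C1 and O5-C9. C7-N8 drops to a single bond, and so does C1-C9. The product is a five-membered ring made of N8, C7, C1, C9 and O5.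

What does the path between these two drawings look like? The path has a single stage. The saddle point on our board has a single imaginary frequency of 399i cm-1. Of the stretching of the two forming bonds in the imaginary mode, C7-C1 makes up 66%.

Let us go to the distances, one new bond at a time. The calculation places C7-C1 measuring 2.14 Å at the transition state, beside C7-C1 measuring 1.55 Å at the product end of the path. The blind forecast of 2.20 Å for C7-C1 at the transition state turned out 0.06 Å too long, which counts as a hit. The other new bond has O5-C9 measuring 2.20 Å, beside O5-C9 measuring 1.44 Å at the product end of the path. The blind forecast of 2.27 Å for O5-C9 at the transition state turned out 0.07 Å too long, which counts as a hit.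

How far along the path does this saddle point stand? We need a measure for that. The bond orders are of Wiberg's kind, in the IAO basis and the charges are IAO charges, at B3LYP-D3(BJ)/def2-SVP. The optimised structure has a C7-C1 bond order of 0.40 at the transition state and an O5-C9 bond order of 0.31. Among the bonds present from the start, it has a C7-N8 bond order of 1.36, a C1-C9 bond order of 1.51 and an N8-O5 bond order of 1.20. C7-C1 has covered 41% of the way to its product bond order, and O5-C9 has covered 33% of the way to its product bond order. On average the two forming bonds stand at 37% of their change in bond order. The blind forecast that the transition state would be central does not hold: the transition state is early.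

Next we want the energies on the board. The level is ωB97M-V/def2-TZVP//B3LYP-D3(BJ)/def2-SVP in the gas phase, the energies are given in free energy (harmonic, 1 atm) and a barrier is counted from the complex of the two partners, unless something else is named. Which pair of frontier orbitals stands closest? The gap from the HOMO of partner B to the LUMO of partner A at B3LYP-D3(BJ)/def2-SVP, 5.9 eV, is smaller than the gap from the HOMO of partner A to the LUMO of partner B at B3LYP-D3(BJ)/def2-SVP, 6.7 eV. Charge across the saddle point is the next thing to ask about. Partner B has given up 0.04 e of charge at the transition state, and partner A has taken up 0.04 e of charge at the transition state. Closing the ring brings a reaction energy of -26.2 kcal/mol between the minima at the two ends of the path, in free energy (harmonic, 1 atm) at ωB97M-V/def2-TZVP//B3LYP-D3(BJ)/def2-SVP in the gas phase.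

That leaves the height of the saddle point, the last number we write up. With the saddle point and the minima on both sides kept as optimised at B3LYP-D3(BJ)/def2-SVP, the barrier in free energy (harmonic, 1 atm) above the complex of the two partners in the gas phase comes to 17.0 kcal/mol at B3LYP-D3(BJ)/def2-SVP, 16.8 kcal/mol at B3LYP-D3(BJ)/6-31G(d), 19.4 kcal/mol at B3LYP-D3(BJ)/def2-TZVP, 18.3 kcal/mol at M06-2X/6-31G(d) and 20.0 kcal/mol at ωB97M-V/def2-TZVP. The blind forecast of 24.0 kcal/mol for the barrier in free energy (harmonic, 1 atm) above the complex of the two partners at ωB97M-V/def2-TZVP//B3LYP-D3(BJ)/def2-SVP in the gas phase turned out 4.0 kcal/mol too high.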